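Bonds first, for `CCC[CH2:1][OH:3].CCOC[CH:2]=[O:6]>>CCC[CH:1]=[O:3].CCOC[CH2:2][OH:6]`: H1-C2 and H3-O6 have to form, H1-C1 and O3-H3 have to break. Both hydrogens leave `CCC[CH2:1][OH:3]` and end up on `CCOC[CH:2]=[O:6]`. H1 travels between two carbons, from C1 to C2. H3 travels between two oxygens, from O3 to O6. On the side that gives up the hydrogens, C1-O3 rises to a double bond, and that makes `CCCC=O`. On the side that takes them, C2-O6 drops to a single bond, and that makes `CCOCCO`. As drawn, from left to right, this step is an uncatalysed transfer of two hydrogens from an alcohol to a carbonyl group.

Note to self on the geometries: the saddle point and the minima on both sides were optimised at B3LYP-D3(BJ)/def2-SVP, and every other level here is a single point on those geometries. Open questions: how high does this saddle point lie, how far does that number differ from level to level, and what does the overall reaction energy come to at each level?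

The setting, unless another is named: electronic energy, B3LYP-D3(BJ)/def2-SVP, the gas phase, with a barrier measured from the separated molecules. In the calculation, the step has to clear a barrier of 15.9 kcal/mol in electronic energy above the separated molecules at B3LYP-D3(BJ)/def2-SVP in the gas phase. The first single point puts in its place a barrier of 22.1 kcal/mol in electronic energy above the separated molecules at B3LYP/def2-SVP//B3LYP-D3(BJ)/def2-SVP in the gas phase. The second single point has a barrier of 22.8 kcal/mol in electronic energy above the separated molecules at M06-2X/6-31G(d)//B3LYP-D3(BJ)/def2-SVP in the gas phase.

Now the reaction energies, in the same order of levels. Going from the two starting molecules to the two products, the computed value is a -5.5 kcal/mol reaction energy in electronic energy between the separate, relaxed molecules of the two sides at B3LYP-D3(BJ)/def2-SVP in the gas phase. Next on my list comes a -5.3 kcal/mol reaction energy in electronic energy between the separate, relaxed molecules of the two sides at B3LYP/def2-SVP//B3LYP-D3(BJ)/def2-SVP in the gas phase. The remaining one is a -5.6 kcal/mol reaction energy in electronic energy between the separate, relaxed molecules of the two sides at M06-2X/6-31G(d)//B3LYP-D3(BJ)/def2-SVP in the gas phase.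

Back to the saddle point, with each single point set against the level of the geometry. From B3LYP-D3(BJ)/def2-SVP to B3LYP/def2-SVP//B3LYP-D3(BJ)/def2-SVP the barrier, counted from the separated molecules, rises by 6.2 kcal/mol; both barriers are in electronic energy in the gas phase. For the other single point, from B3LYP-D3(BJ)/def2-SVP to M06-2X/6-31G(d)//B3LYP-D3(BJ)/def2-SVP the barrier, counted from the separated molecules, rises by 6.9 kcal/mol; both barriers are in electronic energy in the gas phase.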